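I start with the two molecules as drawn: `Fc1ccc([N:8]=[N+:3]=[N-:7])cc1` and `C[C:5](C(=O)C(F)(F)F)=[CH2:4]`. In the first, N8 carries the fluorophenyl ring. N3 stands in the middle of the nitrogen chain, and N7 is its bare end. In the second, C5 carries a methyl group and a trifluoroacetyl group. C4 is a plain methylene end, joined to C5 by the double bond. Each partner offers two ends, so two pairings exist. I write them both out.

The first pairing is `Fc1ccc([N:8]=[N+:3]=[N-:7])cc1.C[C:5](C(=O)C(F)(F)F)=[CH2:4]>>C[C@:5]1(C(=O)C(F)(F)F)[N:7]=[N:3][N:8](c2ccc(F)cc2)[CH2:4]1`. Here N8-C4 forms and N7-C5 forms. This is the substituted carbon at terminal nitrogen path. The second pairing is `Fc1ccc([N:8]=[N+:3]=[N-:7])cc1.C[C:5](C(=O)C(F)(F)F)=[CH2:4]>>C[C@@:5]1(C(=O)C(F)(F)F)[N:8](c2ccc(F)cc2)[N:3]=[N:7][CH2:4]1`. Here N8-C5 forms and N7-C4 forms. This is the substituted carbon at substituted nitrogen path. Two bonds form on each path. On both, C4-C5 drops to a single bond and N8-N3 drops to a single bond. Both products hold a ring of five atoms: `C[C@@]1(C(=O)C(F)(F)F)CN(c2ccc(F)cc2)N=N1` and `C[C@]1(C(=O)C(F)(F)F)CN=NN1c1ccc(F)cc1`.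

Which pairing comes to the lower barrier? I take up the forecast made blind from these structures. The forecaster reasoned that the trifluoroacetyl group would pull electron density from the double bond and leave C4 as the most electrophilic carbon. It mistook N7 for the more nucleophilic end of the nitrogen chain, which in an azide is the substituted nitrogen, here N8. On that mistaken premise, N7 bonding to C4 should be the good electronic match, with N8 closing onto C5. The forecaster argued that the aryl ring on N8 would meet the groups on C5 along that path and add to its barrier. The forecaster judged that the supposed electronic match would outweigh this. The forecaster expected that the substituted carbon at substituted nitrogen path would have the lower barrier.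

I fix the convention now: unless the sentence names something else, read every energy as electronic energy at ωB97M-V/def2-TZVP on geometries from B3LYP-D3(BJ)/def2-SVP in the gas phase and every barrier as measured from the separated molecules. The blind forecast that the substituted carbon at substituted nitrogen path would have the lower barrier does not hold: the barrier in electronic energy above the separated molecules at ωB97M-V/def2-TZVP//B3LYP-D3(BJ)/def2-SVP in the gas phase on the substituted carbon at terminal nitrogen path, 15.6 kcal/mol, and that on the substituted carbon at substituted nitrogen path, 15.9 kcal/mol, are about the same. I hold the two barriers side by side, and the barrier in electronic energy above the separated molecules at ωB97M-V/def2-TZVP//B3LYP-D3(BJ)/def2-SVP in the gas phase of the substituted carbon at substituted nitrogen path and that of the substituted carbon at terminal nitrogen path lie 0.3 kcal/mol apart, which counts as about the same. The substituted carbon at terminal nitrogen path and the substituted carbon at substituted nitrogen path lie too close to name a winner.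

Next I go to the saddle points. Both transition states have the trifluoroacetyl carbonyl s-trans to the C4-C5 double bond, with the reacting atoms in a ring of five atoms. The optimised structure on the first path has 2.01 Å for N8-C4 and 2.25 Å for N7-C5 at the transition state of the substituted carbon at terminal nitrogen path. The rival saddle point shows 2.27 Å for N8-C5 and 1.94 Å for N7-C4 at the transition state of the substituted carbon at substituted nitrogen path.

Now I need a scale: bond orders are Wiberg bond orders in the IAO basis, at B3LYP-D3(BJ)/def2-SVP. How far have the forming bonds come? The mean share of their change in bond order that the two forming bonds have made at the transition state of the substituted carbon at terminal nitrogen path, 37%, and that at the transition state of the substituted carbon at substituted nitrogen path, 37%, are about the same. As for the place on the path, the transition state is early in both paths. Then I ask how evenly each pair of bonds forms. The synchronicity at the transition state of the substituted carbon at substituted nitrogen path, 0.70, is smaller than that at the transition state of the substituted carbon at terminal nitrogen path, 0.84. I look inside the second path once more: at the transition state of the substituted carbon at substituted nitrogen path, N7-C4 is further along than N8-C5.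

The products come next. The reaction energy in electronic energy between the separate, relaxed molecules of the two sides at ωB97M-V/def2-TZVP//B3LYP-D3(BJ)/def2-SVP in the gas phase on the substituted carbon at terminal nitrogen path, -26.2 kcal/mol, and that on the substituted carbon at substituted nitrogen path, -25.7 kcal/mol, are about the same. I close with one more pair of barriers: the barrier in electronic energy above the separated molecules at B3LYP-D3(BJ)/def2-SVP in the gas phase on the substituted carbon at terminal nitrogen path, 9.7 kcal/mol, and that on the substituted carbon at substituted nitrogen path, 8.8 kcal/mol, are about the same.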